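Which bonds have to be made and broken in this step, and what stands on each side of the arrow?

The bonds to be made and broken can be read off the two sides of the reaction as drawn: `Fc1c(F)c(F)c(/[CH:6]=[CH:7]/[CH2:5][Si:8](F)(F)F)c(F)c1F>>Fc1c(F)c(F)c([C@H:6]([CH:7]=[CH2:5])[Si:8](F)(F)F)c(F)c1F`.

The step drawn here, read from left to right, is a 1,3-silyl shift of an allylsilane.

Start on the left, with a chain of three carbons in the order C6, C7, C5. C6 carries one hydrogen and a pentafluorophenyl ring, and a double bond, drawn trans, joins it to C7. C7 carries one hydrogen and is also bonded to C5, a methylene carbon. The other partner of C5 is Si8, which bears three fluorine atoms and has C5 as its one carbon neighbour.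

Now the right side, an isomer of the left one. C6 has four different partners here: hydrogen, the pentafluorophenyl ring, Si8 and C7. It is drawn with one defined configuration, a feature that the reactant lacks because it has no such centre. C7 is part of a vinyl group, and C5 is the methylene end of that group.

Comparing the two sides gives the answer to your question. One bond forms, Si8-C6, and one breaks, Si8-C5. Si8 passes from C5 to C6, two carbons joined through C7. Within the chain, C5-C7 rises to a double bond, and C7-C6 drops to a single bond.

Reaction energies are differences between the reactant and the product, each at its lowest located minimum; electronic energies in the gas phase are used throughout; both levels are run on one set of geometries, from B3LYP-D3(BJ)/def2-SVP.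

For this step the calculation gives a reaction energy of 8.1 kcal/mol at B3LYP/def2-SVP and of 5.6 kcal/mol at B3LYP-D3(BJ)/def2-SVP: the reaction energy shifts by -2.5 kcal/mol.

Within the class, over 227 counted steps, shifts run from -2.8 kcal/mol to -0.7 kcal/mol in eight cases of ten, with a median of -2.0 kcal/mol; this step is among those counted and lies inside that span.

For a further step in this class, the estimate of the reaction energy at B3LYP-D3(BJ)/def2-SVP is the value at B3LYP/def2-SVP less 2.0 kcal/mol, give or take 1.3 kcal/mol (how far the span above reaches from its median); the margin is on the shift between the two levels alone, not on how accurate either level is.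

This step by the rule: 8.1 kcal/mol less 2.0 kcal/mol comes to 6.1 kcal/mol; at B3LYP-D3(BJ)/def2-SVP the calculation gives 5.6 kcal/mol, 0.5 kcal/mol away, inside the margin.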